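Read from the drawn structures alone, `C=[N:2][C:9](=C)[CH:8]=[O:4]>>C=[N:2][CH:8]1[O:4][C:9]1=C` is a nitrogen changing carbons. The forecaster pictured a shift of N2 from C9 to C8 coupled to closure of O4 onto C9. In the reactant N2 is bonded to C9, which also carries a methylene group and the formyl group made up of C8 and O4, while N2 keeps a methylene end of its own through a double bond. In the product N2 stands on C8, the methylene group is still on C9, and C8, O4 and C9 make up a three-membered ring. Two bonds form, C8-N2 and C9-O4; one breaks, C9-N2; and C8-O4 drops to a single bond.

The forecaster reasoned that such a change should cost a great deal. It reasoned that conjugation across the backbone of three carbons would be destroyed. It argued that a strong carbonyl double bond would be traded for a single bond in a small ring with an exocyclic double bond. The forecaster concluded that a strongly uphill step should have a transition state resembling the product. Such a saddle point would have the nitrogen already closer to C8 than to C9, and the oxygen would be on its way to C9. The forecaster pictured N2 spanning C8 and C9 at the transition state with O4 bending toward C9. That bridged arrangement should force the planar skeleton to pucker, and it should add to the cost of the step. The forecaster judged the imine nitrogen a poor migrating group. The forecaster concluded on one figure for the barrier, a late transition state and one distance for each migrating bond. It expected the forming C8-N2 to come out a little shorter than the breaking C9-N2.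

The calculated path comes next, and its geometry is the place to begin. The departing nitrogen starts from C9-N2 measuring 1.40 Å at the reactant end of the path. At the saddle point the optimised structure has C9-N2 measuring 1.96 Å at the transition state. The forecast of 1.97 Å for C9-N2 is 0.01 Å longer than the calculated value and counts as a hit. On the carbon that receives the nitrogen, the same structure has C8-N2 measuring 1.51 Å. The forecast of 1.85 Å for C8-N2 is 0.34 Å longer than the calculated value. The path ends with C8-N2 measuring 1.40 Å at the product end of the path. For the closure of the oxygen, the transition state has C9-O4 measuring 2.32 Å at the transition state, and the product end of the path brings C9-O4 measuring 1.35 Å at the product end of the path.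

Next comes the energy of the step. Barriers are counted from the minimum at the reactant end of the path; unless something else is named they are given in electronic energy, in the gas phase, at B3LYP-D3(BJ)/def2-SVP. Across the whole step stands a reaction energy in electronic energy between the minima at the two ends of the path at B3LYP-D3(BJ)/def2-SVP in the gas phase that comes to 28.6 kcal/mol. The climb to the saddle point comes out as a 94.1 kcal/mol barrier in electronic energy above the minimum at the reactant end of the path at B3LYP-D3(BJ)/def2-SVP in the gas phase. The blind forecast of 56.0 kcal/mol for the barrier in electronic energy above the minimum at the reactant end of the path at B3LYP-D3(BJ)/def2-SVP in the gas phase lies 38.1 kcal/mol under the calculated value.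

What remains is how far each bond has travelled at the saddle point. By bond order is meant the Wiberg bond order in the IAO basis, by charge the IAO charge. The three bonds that form or break stand there as C8-N2 with a bond order of 0.81 at the transition state, C9-N2 with a bond order of 0.38 and C9-O4 with a bond order of 0.29. The carbonyl bond appears as C8-O4 with a bond order of 1.30. On the oxygen, the calculation sets a charge of -0.37 e on O4 at the reactant end of the path beside a charge of -0.58 e on O4 at the transition state. On the carbon that receives it, the comparison runs from a charge of 0.06 e on C9 at the reactant end of the path to a charge of 0.21 e on C9 at the transition state. Progress comes next: C8-N2 stands at 74% of its change in bond order, and C9-N2 stands at 66% of its change in bond order. C9-O4 stands at 23% of its change in bond order. Along the path C9-O4 lags behind C8-N2, and along the path C9-O4 lags behind C9-N2. The path runs in one stage. On average the three forming and breaking bonds stand at 55% of their change in bond order at the transition state. The blind forecast that the transition state would be late does not hold: the saddle point is central.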